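Groups first, straight off the drawing: `O=[N+]([O-])c1cccc(-[n:5]2[c:8](=O)[o:3][c:9](-c3ccccc3)[n:4]2)c1>>O=[C:8]=[O:3].O=[N+]([O-])c1cccc([N-:5][N+:4]#[C:9]c2ccccc2)c1`. N5 carries a phenyl ring with a nitro group meta to the ring nitrogen, and C9 carries a plain phenyl ring. C8 carries the exocyclic carbonyl oxygen, O3 links C8 to C9, and N4 links C9 to N5 and bears no group of its own. The starting molecule is a five-membered ring of two adjacent nitrogens, one oxygen and two carbons. Nothing else takes part: one molecule goes in, two come out. C9-O3 breaks and N5-C8 breaks, and the ring falls apart into two fragments. C8 departs with both its oxygens as carbon dioxide, and C8-O3 rises to a double bond. The other fragment is an open chain of N5, N4 and C9. C9-N4 rises to a triple bond, with a formal positive charge on N4. C9 now bears its phenyl ring and nothing else, and N5, now two-coordinate, bears its aryl ring and a formal negative charge.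

The numbers of 33 reactions of our own computing, each, as drawn, a loss of carbon dioxide from a 1,3,4-oxadiazol-2(3H)-one to a nitrile imine, stand together on a card (a summary in numbers, counted over reactions of one class) of this reaction's class; they all start from a 1,3,4-oxadiazol-2(3H)-one with a methyl, phenyl or pentafluorophenyl group at position 5 and a carbon-bound group on the nitrogen at position 3. The setting: electronic energy, ωB97M-V/def2-TZVP//B3LYP-D3(BJ)/def2-SVP, the gas phase; a barrier is measured from the minimum at the reactant end of the path. The card's median barrier is 59.2 kcal/mol, and eight of ten of its barriers lie between 57.3 kcal/mol and 60.1 kcal/mol. The card checks itself: one member is left out and estimated by the median of the rest, and so each in turn; the mean miss is 0.9 kcal/mol, and 88% of the members are met within two kcal/mol. Made without this reaction, the estimate is 59.2 kcal/mol. The barrier that the calculation finds for this reaction is 58.8 kcal/mol. Held against the range that eight in ten of the card's barriers fill, this barrier lies inside it. The estimate is 0.4 kcal/mol too high; this miss is smaller than the card's mean error, 0.9 kcal/mol. At the saddle point, for C9-O3 the card's middle eight tenths run from 2.27 Å to 2.46 Å, the card's estimate is 2.30 Å, the calculated length 2.29 Å; for N5-C8 the card's middle eight tenths run from 1.66 Å to 1.78 Å, the card's estimate is 1.76 Å, the calculated length 1.77 Å.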